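Note to self, for when I come back to this one. Start at the reactant end: `C[C@@:4]1([CH:5]=O)[CH:1]=[CH:8][CH:6]=[C:7]1[N+](=O)[O-]`. The five-membered ring runs C4, C1, C8, C6, C7. C4 holds the methyl group and the formyl carbon C5, and it is the stereocentre on this side. C7 carries the nitro group. C1, C8 and C6 each carry one hydrogen. The ring double bonds are C1-C8 and C6-C7.

The other side of the step is `C[C:4]1=[C:7]([N+](=O)[O-])[CH:6]=[CH:8][C@H:1]1[CH:5]=O`. Here C1 bears a hydrogen and the formyl group and is the stereocentre, the methyl group is still on C4, and the nitro group is still on C7. The ring still has five members.

The step drawn here, read from left to right, is a [1,5]-sigmatropic shift of an acyl group around a cyclopentadiene ring.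

Reading the two drawings, C5-C1 forms and C5-C4 breaks in the same step. C1 and C4 are ring neighbours, so the formyl carbon ends up on the adjacent ring atom. C4-C7 rises to a double bond and C8-C6 rises to a double bond. C1-C8 drops to a single bond and C6-C7 drops to a single bond.

Conventions for these notes: the level is B3LYP-D3(BJ)/def2-SVP in the gas phase and the energies are given in electronic energy, unless something else is named; a barrier is counted from the minimum at the reactant end of the path. Also, bond orders are Wiberg bond orders in the IAO basis and charges are IAO charges.

On the climb, the atoms to watch are C5, C1 and C4. At 24% of the stretch of the path in which the bonds change the electronic energy at B3LYP-D3(BJ)/def2-SVP in the gas phase is 8.0 kcal/mol above the minimum at the reactant end of the path, with C5-C1 at 2.15 Å (bond order 0.14), C5-C4 at 1.64 Å (0.77).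

Where does the transition state lie? The transition state comes at 43% of the stretch of the path in which the bonds change.

How do the two distances from C5 stand at that saddle point? At 43% of the stretch of the path in which the bonds change the electronic energy at B3LYP-D3(BJ)/def2-SVP in the gas phase is 14.4 kcal/mol above the minimum at the reactant end of the path, with C5-C1 at 1.91 Å (bond order 0.42), C5-C4 at 1.91 Å (0.40).

The two forming and breaking bonds have made 50% of their change in bond order at the transition state, on average: by that measure (under 40% early, over 60% late) it is central; where it lies on the way, in per cent of the stretch, is another measure.

How high is the climb? The calculation gives a barrier of 14.4 kcal/mol in electronic energy above the minimum at the reactant end of the path at B3LYP-D3(BJ)/def2-SVP in the gas phase. Right beside it stands a barrier of 14.7 kcal/mol in electronic energy above the minimum at the reactant end of the path at ωB97M-V/def2-TZVP//B3LYP-D3(BJ)/def2-SVP in the gas phase.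

Along the path the bonds change in one stage.

On the other side of the saddle point, C5, C1 and C4 are again the atoms to watch. At 99% of the stretch of the path in which the bonds change the electronic energy at B3LYP-D3(BJ)/def2-SVP in the gas phase is 2.1 kcal/mol above the minimum at the reactant end of the path, with C5-C1 at 1.57 Å (bond order 0.87), C5-C4 at 2.28 Å (0.07). At 99% of that stretch the path is not yet at its end: the energy there lies 2.4 kcal/mol above the minimum at the product end of the path. The step has a reaction energy of -0.3 kcal/mol in electronic energy between the minima at the two ends of the path at B3LYP-D3(BJ)/def2-SVP in the gas phase.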